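`C[C:3](/[N:4]=[CH:8]\[CH3:9])=[CH2:6]`

Two methyl groups sit on the reactant as drawn: one on C3 and one, C9, on C8. The step reads `C[C:3](/[N:4]=[CH:8]\[CH3:9])=[CH2:6]>>C[C:3](=[N+:4]=[CH-:8])[CH2:6][CH3:9]`. The bonds that change in this step: a carbon-carbon bond forms, a carbon-carbon bond breaks, a carbon-nitrogen single bond becomes a double bond and a carbon-carbon double bond becomes a single bond; the members of its class, steps that start from one molecule, drawn from a public data set and recomputed here, share this pattern. The sorting looks at the changing bonds and at which of them share an atom, at nothing beyond in the molecule; the members hold up to 9 non-hydrogen atoms.

What is the reactant? It is an open molecule whose reacting core is a chain of four atoms: C6, C3, N4 and C8. C6 is a methylene end, double-bonded to C3. C3 carries its methyl group and a single bond to N4. N4 is double-bonded to C8, and C8 holds one hydrogen beside C9.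

Which bonds change at C9? In the reactant, C9 has three hydrogens and one carbon neighbour, C8. The C9-C8 bond breaks and the new C9-C6 bond forms.

Which bonds change at C3? C3-C6 drops to a single bond, and C3-N4 rises to a double bond.

What is new in the product? C3 now bears an ethyl group, made up of C6 and C9, beside its methyl group. N4 bears two double bonds and a formal positive charge. C8, with one hydrogen, bears a formal negative charge.

B3LYP-D3(BJ)/def2-SVP, gas phase, for energies, geometries and harmonic frequencies alike; in this class one molecule passes through the saddle point, and both barriers count from the minimum at the reactant end of the path. Zero-point energy is what a molecule's vibrations keep at absolute zero; a barrier takes in its change from starting point to saddle point.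

This step has an electronic barrier of 88.0 kcal/mol; with zero-point energy it stands at 85.2 kcal/mol: a correction of -2.8 kcal/mol. 36 steps counted for the class: a median correction of -2.8 kcal/mol, four in five between -3.6 kcal/mol and -1.4 kcal/mol; this step's correction lies inside that range. With 2.8 kcal/mol taken off, the electronic barrier met the barrier with zero-point energy within 1.4 kcal/mol in at least four of five counted steps; the same serves for a further step of the class. On this step the rule predicts 85.2 kcal/mol, the calculation finds 85.2 kcal/mol, 0.0 kcal/mol away, inside the margin.

How often such an estimate holds was counted on some computed cases of the class; for further cases it may hold less often.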